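What the forecaster had: the two structures, the bonds that change, the level, the medium and the question asked. What it lacked was any number from the calculation.

The reaction as drawn is `N/C([O-])=[CH:2]\[N+:4](=[O:8])[CH3:9]>>NC(=O)/[CH:2]=[N:4]/[O:8][CH3:9]`.

Reading the left side first: N4 bears a formal positive charge, a double bond to O8, a single bond to C2 and the methyl carbon C9. C2 is joined by a double bond to a carbon that bears an amino group and a formally negative oxygen. On the right side the formal charges are gone. That same carbon is now an amide carbon, with the amino group still in place and a double bond to its oxygen. N4 is singly bonded to O8, and the methyl carbon C9 is bonded to O8. So C9-N4 breaks, C9-O8 forms, C2-N4 rises to a double bond, and the bond from C2 to the amide carbon drops to a single bond. The methyl group travels between two neighbouring atoms, and nothing else in the drawing moves.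

The forecaster pictured a concerted migration with C9 bridging N4 and O8. The forecaster reasoned that a methyl carbon offers no lone pair or pi system to the bridge, so methyl should migrate poorly. The forecaster argued that the push-pull carbon end should weaken the bond from N4 to the methyl, and that the energy released on reaching a neutral amide should pull the barrier down somewhat. The forecaster thought both partial bonds at the bridge should be long. The forecaster expected the bridged geometry to keep the transition state central. The forecaster reasoned from these points to one figure for the barrier and one length for each of the two bonds.

Now the calculation, and energies come first, with their convention: unless something else is named, an energy here is an electronic energy at ωB97M-V/def2-TZVP on geometries from B3LYP-D3(BJ)/def2-SVP in the gas phase, and a barrier is counted from the minimum at the reactant end of the path. What does the climb cost? On the geometries optimised at B3LYP-D3(BJ)/def2-SVP, the saddle point's and those of the minima on both sides, the barrier in electronic energy above the minimum at the reactant end of the path in the gas phase comes to 68.3 kcal/mol at B3LYP-D3(BJ)/def2-SVP, 67.3 kcal/mol at M06-2X/def2-TZVP and 65.1 kcal/mol at ωB97M-V/def2-TZVP. The blind forecast of 47.0 kcal/mol for the barrier in electronic energy above the minimum at the reactant end of the path at ωB97M-V/def2-TZVP//B3LYP-D3(BJ)/def2-SVP in the gas phase came out 18.1 kcal/mol too low.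

For the whole step the calculation has a -11.2 kcal/mol reaction energy in electronic energy between the minima at the two ends of the path at ωB97M-V/def2-TZVP//B3LYP-D3(BJ)/def2-SVP in the gas phase. The path runs in one stage, and the saddle point carries a single imaginary frequency of 946i cm-1.

Where do the two bonds to the methyl carbon stand? Take the bond being lost. The optimised structures have C9-N4 at 1.48 Å at the reactant end of the path and C9-N4 at 1.81 Å at the transition state. The forecast of 1.92 Å for C9-N4 came out 0.11 Å too long, which counts as a hit.

The bond being made comes out with C9-O8 at 1.42 Å at the product end of the path and C9-O8 at 1.89 Å at the transition state. The forecast of 1.98 Å for C9-O8 came out 0.09 Å too long, which counts as a hit.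

Next the electrons, with the definitions for this note: by bond order is meant the Wiberg bond order in the IAO basis, by charge the IAO charge, at B3LYP-D3(BJ)/def2-SVP. The saddle point shows a bond order of 0.39 for C9-O8 at the transition state and a bond order of 0.49 for C9-N4, with a bond order of 1.66 for C2-N4 alongside.

The calculation places 0.30 e on N4 at the reactant end of the path and 0.03 e on N4 at the transition state. The methyl carbon carries -0.32 e on C9 at the reactant end of the path and -0.15 e on C9 at the transition state. The oxygen that receives it has -0.46 e on O8 at the reactant end of the path and -0.41 e on O8 at the transition state.

The motion across the saddle point divides like this: C9-O8 makes up 48% of the stretching of the two forming and breaking bonds in the imaginary mode, and C9-N4 makes up 52% of the stretching of the two forming and breaking bonds in the imaginary mode.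

How far have the two bonds come? C9-O8 stands at 36% of its change in bond order at the transition state, and C9-N4 stands at 49% of its change in bond order. The two forming and breaking bonds have made 42% of their change in bond order on average, with a synchronicity of 0.86 at the transition state. The blind forecast that the transition state would be central holds: the transition state is central.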